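The forecaster's first thought on seeing `C/[N+:2]([CH2-:5])=[CH:3]/c1ccc([N+](=O)[O-])cc1.[CH:7]#[CH:4]>>C[N:2]1[CH2:5][CH:4]=[CH:7][C@@H:3]1c1ccc([N+](=O)[O-])cc1` was that the nitrophenyl group on C3 would spread negative charge onto that carbon. As drawn, from left to right, this step is a 1,3-dipolar cycloaddition of an azomethine ylide to an alkyne. Partner A is `[CH2-:5]/[N+:2](C)=[CH:3]\c1ccc([N+](=O)[O-])cc1`, which bears N2, C3 and C5, and partner B is `[CH:7]#[CH:4]`, which bears C4 and C7.

Reading the drawing before going on. In partner A, N2 carries a methyl group and is bonded to both C3 and C5. As drawn, N2 has the formal positive charge and C5 the formal negative one. C3 bears the aryl ring, with the nitro group para on that ring, while C5 is a bare methylene end. In partner B, C4 and C7 are joined by the triple bond. Two new bonds have to form, C3-C7 and C5-C4. The product is a five-membered ring holding one nitrogen, with a double bond where the triple bond stood and a single bond where the N2-C3 double bond stood. N2 stays in the ring and keeps its methyl group. The nitro group takes no part in the bonds that change.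

Back to the forecast, then. The unsubstituted end C5 should be the more nucleophilic and more reactive carbon. The forecaster reasoned that C3 would have to pay a delocalisation cost to pyramidalise. C5-C4 should therefore be the shorter and more advanced bond at the transition state, and C3-C7 should trail it. Both distances were expected to stay a long way from their final values. The forecaster pictured the carbon-carbon bond of partner B and the bonds of partner A as only slightly disturbed. The forecaster concluded that the transition state would be early. It reasoned that a strongly exothermic step should look that way, since a ring would be built and a triple bond would become a double bond. For the height of the barrier, the forecaster reasoned that stabilisation by the nitrophenyl group would push it up somewhat. It assumed that the lack of activation in partner B would also keep the barrier from being very low.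

Now the calculation. The path runs in one stage. What does the saddle point look like? Start with C3-C7. The optimised structure has C3-C7 measuring 2.50 Å at the transition state. The forecast of 2.40 Å for C3-C7 proved 0.10 Å too short, which counts as a hit. On to C5-C4. The same structure has C5-C4 measuring 2.36 Å. The forecast of 2.22 Å for C5-C4 proved 0.14 Å too short, which counts as a hit. For scale, compare C3-C7 measuring 1.52 Å at the product end of the path and C5-C4 measuring 1.50 Å.

Next the bonding itself. By bond order is meant the Wiberg bond order in the IAO basis, by charge the IAO charge, at B3LYP-D3(BJ)/def2-SVP. The same geometry carries C3-C7 with a bond order of 0.20 at the transition state and C5-C4 with a bond order of 0.26. Of the bonds already in place, the structure shows C7-C4 with a bond order of 2.68 and C5-N2 with a bond order of 1.36. Written as progress, C3-C7 has covered 19% of the way to its product bond order, and C5-C4 has covered 24% of the way to its product bond order. The step comes with a synchronicity of 0.88 at the transition state, and C5-C4 and C3-C7 are about equally far along at the transition state. The two forming bonds have made 21% of their change in bond order on average at the transition state. The blind forecast that the transition state would be early holds: the transition state is early.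

Then the orbitals. Partner A offers the HOMO of partner A at -5.1 eV at B3LYP-D3(BJ)/def2-SVP and the LUMO of partner A at -2.3 eV at B3LYP-D3(BJ)/def2-SVP. Partner B offers the HOMO of partner B at -8.0 eV at B3LYP-D3(BJ)/def2-SVP and the LUMO of partner B at 1.0 eV at B3LYP-D3(BJ)/def2-SVP. The gap from the HOMO of partner B to the LUMO of partner A at B3LYP-D3(BJ)/def2-SVP, 5.7 eV, is smaller than the gap from the HOMO of partner A to the LUMO of partner B at B3LYP-D3(BJ)/def2-SVP, 6.1 eV. As for charge transfer, partner A has given up 0.09 e of charge at the transition state, and partner B has taken up 0.09 e of charge at the transition state.

That leaves the energies. Unless something else is named, barriers are counted from the separated molecules and given in electronic energy, in the gas phase, at PBE0-D3(BJ)/def2-TZVP//B3LYP-D3(BJ)/def2-SVP. Getting into shape for the transition state, partner A pays an electronic distortion energy of partner A of 7.3 kcal/mol at B3LYP-D3(BJ)/def2-SVP in the gas phase. Partner B pays an electronic distortion energy of partner B of 6.0 kcal/mol at B3LYP-D3(BJ)/def2-SVP in the gas phase. Against these stands an electronic interaction energy of -12.6 kcal/mol between the two distorted partners at the transition state at B3LYP-D3(BJ)/def2-SVP in the gas phase. The whole step comes with a reaction energy that comes to -83.6 kcal/mol in electronic energy between the separate, relaxed molecules of the two sides at PBE0-D3(BJ)/def2-TZVP//B3LYP-D3(BJ)/def2-SVP in the gas phase. How high is the pass itself? The calculation has a barrier of 4.7 kcal/mol in electronic energy above the complex of the two partners at PBE0-D3(BJ)/def2-TZVP//B3LYP-D3(BJ)/def2-SVP in the gas phase. Last comes a barrier of 0.9 kcal/mol in electronic energy above the separated molecules at PBE0-D3(BJ)/def2-TZVP//B3LYP-D3(BJ)/def2-SVP in the gas phase. The blind forecast of 13.0 kcal/mol for the barrier in electronic energy above the separated molecules at PBE0-D3(BJ)/def2-TZVP//B3LYP-D3(BJ)/def2-SVP in the gas phase proved 12.1 kcal/mol too high.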